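Note to self, the step as drawn: `C[C@:4]12C(CO)=[CH:6][C@H:2]([N:5]=[N:3]1)[N:8]=[N:7]2>>C[c:4]1c(CO)[cH:6][cH:2][n:5][n:3]1.[N:8]#[N:7]`

Nothing new has to be made between atoms that start apart; two bonds have to break, C4-N7 and N8-C2. C4 carries the methyl group and C2 carries a hydrogen. These two atoms are the bridgeheads of `C[C@:4]12[N:7]=[N:8][C@H:2]([CH:6]=C1CO)[N:5]=[N:3]2`, linked by three bridges of two atoms each: N3 and N5, N7 and N8, and C6 with the carbon that bears the hydroxymethyl group. Take the N7-N8 bridge away and a six-membered ring stays behind, made of C4, N3, N5, C2, C6 and that carbon: the ring of `C[c:4]1[n:3][n:5][cH:2][cH:6]c1CO`. C4-N3, C2-N5 and C2-C6 are drawn single in the reactant and gain double-bond character in that ring. N5-N3, drawn double in the reactant, becomes a ring bond of the product. N7-N8, also drawn double at the start, is the triple bond of `N#N`.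

The step drawn here, read from left to right, is a retro-Diels-Alder loss of dinitrogen from the bicyclic adduct of an azine and an alkyne.

How high is the saddle point on the way from the reactant to the two products? And how far does that number differ from one level to another, with the structures held fixed? The saddle point and the minima on both sides were optimised at B3LYP-D3(BJ)/def2-SVP in the gas phase, and every other level here is a single point on those structures. The setting, unless another is named: electronic energy, B3LYP-D3(BJ)/def2-SVP, the gas phase, with a barrier measured from the reactant at its lowest located minimum.

The starting value for these notes is a barrier that comes to 2.2 kcal/mol in electronic energy above the reactant at its lowest located minimum at B3LYP-D3(BJ)/def2-SVP in the gas phase. Five single points stand beside it. One level differs from the geometry's own in its basis set alone, and it gives a barrier that comes to 2.2 kcal/mol in electronic energy above the reactant at its lowest located minimum at B3LYP-D3(BJ)/6-31G(d)//B3LYP-D3(BJ)/def2-SVP in the gas phase. The next two levels share a functional and differ in basis set. The first of them has a barrier that comes to 2.4 kcal/mol in electronic energy above the reactant at its lowest located minimum at M06-2X/6-311+G(d,p)//B3LYP-D3(BJ)/def2-SVP in the gas phase. The second comes out with a barrier that comes to 2.1 kcal/mol in electronic energy above the reactant at its lowest located minimum at M06-2X/def2-TZVP//B3LYP-D3(BJ)/def2-SVP in the gas phase. The final two levels share a basis set and differ in functional. One of them yields a barrier that comes to 2.6 kcal/mol in electronic energy above the reactant at its lowest located minimum at ωB97M-V/def2-TZVP//B3LYP-D3(BJ)/def2-SVP in the gas phase. The remaining one gives a barrier that comes to 2.7 kcal/mol in electronic energy above the reactant at its lowest located minimum at ωB97X-D/def2-TZVP//B3LYP-D3(BJ)/def2-SVP in the gas phase.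

Now the reaction energies, in the same order of levels. Where the structures were optimised, the calculation has a reaction energy of -58.7 kcal/mol in electronic energy between the separate, relaxed molecules of the two sides at B3LYP-D3(BJ)/def2-SVP in the gas phase. The level that differs in basis set alone gives a reaction energy of -56.7 kcal/mol in electronic energy between the separate, relaxed molecules of the two sides at B3LYP-D3(BJ)/6-31G(d)//B3LYP-D3(BJ)/def2-SVP in the gas phase. For the pair that shares a functional, one single point has a reaction energy of -60.9 kcal/mol in electronic energy between the separate, relaxed molecules of the two sides at M06-2X/6-311+G(d,p)//B3LYP-D3(BJ)/def2-SVP in the gas phase. Its partner has a reaction energy of -62.9 kcal/mol in electronic energy between the separate, relaxed molecules of the two sides at M06-2X/def2-TZVP//B3LYP-D3(BJ)/def2-SVP in the gas phase. The pair on one basis set opens with a reaction energy of -61.0 kcal/mol in electronic energy between the separate, relaxed molecules of the two sides at ωB97M-V/def2-TZVP//B3LYP-D3(BJ)/def2-SVP in the gas phase. Beside it stands a reaction energy of -62.6 kcal/mol in electronic energy between the separate, relaxed molecules of the two sides at ωB97X-D/def2-TZVP//B3LYP-D3(BJ)/def2-SVP in the gas phase.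

What remains is the shift of each barrier from the geometry's own value, taken in that same order. For the level that differs in basis set alone, set against B3LYP-D3(BJ)/def2-SVP, B3LYP-D3(BJ)/6-31G(d)//B3LYP-D3(BJ)/def2-SVP moves the barrier, counted from the reactant at its lowest located minimum, by 0.0 kcal/mol: the two values count as about the same; both barriers are in electronic energy in the gas phase. The pair sharing a functional comes next, and for its opening member, set against B3LYP-D3(BJ)/def2-SVP, M06-2X/6-311+G(d,p)//B3LYP-D3(BJ)/def2-SVP moves the barrier, counted from the reactant at its lowest located minimum, by 0.2 kcal/mol: the two values count as about the same; both barriers are in electronic energy in the gas phase. Then, for its partner, set against B3LYP-D3(BJ)/def2-SVP, M06-2X/def2-TZVP//B3LYP-D3(BJ)/def2-SVP moves the barrier, counted from the reactant at its lowest located minimum, by 0.1 kcal/mol: the two values count as about the same; both barriers are in electronic energy in the gas phase. On the shared basis set, set against B3LYP-D3(BJ)/def2-SVP, ωB97M-V/def2-TZVP//B3LYP-D3(BJ)/def2-SVP moves the barrier, counted from the reactant at its lowest located minimum, by 0.4 kcal/mol: the two values count as about the same; both barriers are in electronic energy in the gas phase. For the other level on that basis set, set against B3LYP-D3(BJ)/def2-SVP, ωB97X-D/def2-TZVP//B3LYP-D3(BJ)/def2-SVP moves the barrier, counted from the reactant at its lowest located minimum, by 0.5 kcal/mol: the two values count as about the same; both barriers are in electronic energy in the gas phase.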